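`C/[CH:1]=[N+:7](/C)[O-:2].CO[CH:5]=[CH2:6]`

Which bonds have to be made and which given up, among C1, N7, O2, C5 and C6, in `C/[CH:1]=[N+:7](/C)[O-:2].CO[CH:5]=[CH2:6]>>CO[C@@H:5]1[O:2][N:7](C)[C@@H:1](C)[CH2:6]1`?

The step drawn here, read from left to right, is a 1,3-dipolar cycloaddition of a nitrone to an alkene.

Two bonds form: C1-C6 and O2-C5. C1-N7 drops to a single bond, and C6-C5 drops to a single bond. No atom leaves its partner.

What are the two molecules on the left? The nitrone carries a methyl group and a hydrogen on C1, a methyl group and a positive formal charge on N7, and a negative formal charge on O2. The alkene carries a methoxy group and a hydrogen on C5, and C6 is its methylene end.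

What stands on the right? One molecule, a saturated five-membered ring without formal charges, its atoms in the sequence O2, N7, C1, C6, C5. C5 is bonded to two oxygens, O2 and the methoxy oxygen. C1 and C5 are stereocentres, each drawn with a defined configuration.

By reaction energy is meant the difference between the separate, relaxed molecules of the two sides; the energies are electronic, in the gas phase; the geometries come from B3LYP-D3(BJ)/def2-SVP and stay the same at both levels.

This step's reaction energy reads -34.3 kcal/mol at M06-2X/def2-TZVP and -36.1 kcal/mol at ωB97M-V/def2-TZVP, a shift of -1.8 kcal/mol.

Among the 482 steps counted for this class, the median shift is -1.6 kcal/mol, with eight of ten between -2.5 kcal/mol and -0.8 kcal/mol; this step is among those counted and lies inside that span.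

For a further step in this class, its reaction energy at M06-2X/def2-TZVP less 1.6 kcal/mol stands for the one at ωB97M-V/def2-TZVP, with a margin of 0.9 kcal/mol, as far as that span reaches from the median; it is the shift's spread that the margin measures: how near either level comes to the true value is another matter.

On this step: -34.3 kcal/mol less 1.6 kcal/mol gives -35.9 kcal/mol; the value computed at ωB97M-V/def2-TZVP is -36.1 kcal/mol, 0.2 kcal/mol away, inside the margin.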